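`C[CH:2]1C[CH:7]1N/[C:5](N)=[N:3]/N`

Let me read the drawing. C2 carries a methyl group and sits in a three-membered ring with C7 and a methylene carbon. C7 carries a nitrogen, and that nitrogen is bonded to C5. C5 carries an amino group as well and is doubly bonded to N3. N3 has an amino group of its own.

The step as drawn is `C[CH:2]1C[CH:7]1N/[C:5](N)=[N:3]/N>>C[C@@H:2]1C[CH-:7][NH+]=[C:5](N)[N:3]1N`.

I go through the changes one at a time. C2-N3 forms. C7-C2 breaks. C5-N3 drops to a single bond, and the bond from C5 to the nitrogen on C7 rises to a double bond. The three-membered ring is gone, and the product has a six-membered ring. The product also carries a negative charge on C7 and a positive charge on the neighbouring nitrogen.

From these structures one would expect N3 to swing toward C2 and push C7 off it. The forecaster judged the step hard because the attacking nitrogen would be neutral and the departing ring carbon would carry no activation. It guessed a figure for the barrier from those difficulties. The forecaster argued that a charge-separated product from a neutral reactant would lie strongly uphill, so it expected a late transition state. The forecaster pictured a backside displacement, so it expected the two bond changes to run together. It also expected one stage through one transition state.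

Now I walk the path. Energies are given in electronic energy at B3LYP-D3(BJ)/def2-SVP in the gas phase, unless something else is named, and a barrier is counted from the minimum at the reactant end of the path. Bond orders are Wiberg bond orders in the IAO basis and charges are IAO charges.

I watch C2-N3 and C7-C2 on the climb: 24% into the stretch of the path in which the bonds change, the electronic energy at B3LYP-D3(BJ)/def2-SVP in the gas phase stands at 47.9 kcal/mol above the minimum at the reactant end of the path; C2-N3 is 2.50 Å long (bond order 0.08), C7-C2 is 2.09 Å long (0.68).

Where does the transition state lie? The transition state lies at 61% of the stretch of the path in which the bonds change. On its position, the blind forecast that the transition state would be late does not hold: judged by how far the bond changes have come at the transition state, 54% on average (under 40% early, over 60% late), the transition state is central; the per cent of the stretch says where it lies on the way, which is another measure.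

How high is that top? The calculation gives a barrier in electronic energy above the minimum at the reactant end of the path at ωB97M-V/def2-TZVP//B3LYP-D3(BJ)/def2-SVP in the gas phase that comes to 70.1 kcal/mol. The geometry's own level yields a barrier in electronic energy above the minimum at the reactant end of the path at B3LYP-D3(BJ)/def2-SVP in the gas phase that comes to 60.7 kcal/mol. The blind forecast of 45.0 kcal/mol for the barrier in electronic energy above the minimum at the reactant end of the path at B3LYP-D3(BJ)/def2-SVP in the gas phase lies 15.7 kcal/mol under the calculated value.

Do the two bonds change together or one after the other? The blind forecast that the two bonds would change together along the path does not hold: along the path C7-C2 changes before C2-N3. C7-C2 is half changed at 46% of the stretch of the path in which the bonds change, and C2-N3 is half changed at 67% of that stretch.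

Concerning the shape of the path, the blind forecast that the path would run in one stage holds: the path runs in one stage.

Then I check C2-N3 and C7-C2 once more: 99% into the stretch of the path in which the bonds change, the electronic energy at B3LYP-D3(BJ)/def2-SVP in the gas phase stands at 41.9 kcal/mol above the minimum at the reactant end of the path; C2-N3 is 1.57 Å long (bond order 0.88), C7-C2 is 2.56 Å long (0.06). At 99% of that stretch the path is not yet at its end: the energy there lies 13.7 kcal/mol above the minimum at the product end of the path. The calculation puts down a reaction energy in electronic energy between the minima at the two ends of the path at B3LYP-D3(BJ)/def2-SVP in the gas phase that comes to 28.2 kcal/mol. For steps of this kind the more reliable ωB97M-V/def2-TZVP puts the reaction energy about 6 kcal/mol higher than B3LYP-D3(BJ)/def2-SVP does, which would make it about +34 kcal/mol for this step.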